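Read the groups on and next to the reacting atoms off this drawing: `[H]/N=[C:9]1/C[CH:7]=[C:8](C)[O:5]1>>[H]/N=[C:9]1/C[CH:7]1[C:8](C)=[O:5]`. What changes in this step is this: a carbon-carbon bond forms, a carbon-oxygen bond breaks, a carbon-oxygen single bond becomes a double bond and a carbon-carbon double bond becomes a single bond; the class of this step holds steps that start from one molecule, taken from a public data set and computed anew, that share one pattern of such changes with it. For the class it counts which bonds change and which of them share an atom, nothing else in the molecule; no member has more than 10 non-hydrogen atoms.

Which atoms are the reacting ones here? They are C9, C7, C8 and O5, and all four sit in the ring of the reactant, `[H]/N=[C:9]1/C[CH:7]=[C:8](C)[O:5]1`. That ring has five members: four carbons and one oxygen. C9 carries an imine group outside the ring, a double bond to a nitrogen that bears one hydrogen, and its two ring neighbours are O5 and a methylene carbon. The same methylene is bonded to C7, so C9 and C7 stand one carbon apart. C7 bears one hydrogen and is double-bonded to C8. C8 bears a methyl group and is the second ring neighbour of O5.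

Now, where do the changes fall? C9-C7 forms, and C9-O5 breaks, which opens the five-membered ring. On the far side of the oxygen, C8-O5 rises to a double bond and C8-C7 drops to a single bond. At the saddle point, C9, C7, C8 and O5 form a ring of four atoms.

And what is new in the product, `[H]/N=[C:9]1/C[CH:7]1[C:8](C)=[O:5]`? You get a three-membered carbon ring of C9, C7 and the methylene, with the imine group on C9 and, on C7, an acetyl group whose carbonyl is C8 and O5.

In this class one molecule passes through the saddle point; level, geometries and harmonic frequencies: B3LYP-D3(BJ)/def2-SVP; an ideal gas, 298.15 K, 1 atm; barriers count from the minimum at the reactant end of the path. From electronic to Gibbs free energy a barrier adds three changes: zero-point energy, thermal enthalpy, and entropy times minus the temperature. This step has an electronic barrier of 55.4 kcal/mol; in free energy it stands at 50.8 kcal/mol: a correction of -4.6 kcal/mol. By itself the entropy term is -1.5 kcal/mol: on one molecule's way to the saddle point, translation and nearly all rotation stay as they were. Counted over 79 of the class's steps, the correction has a median of -1.8 kcal/mol; the middle four fifths reach from -3.5 kcal/mol to -0.3 kcal/mol; the step told here lies under that range. The rule to carry over: electronic barrier less 1.8 kcal/mol gives the barrier in free energy, within 1.7 kcal/mol for at least four in five counted steps. Applied here the rule yields 53.6 kcal/mol, the calculation 50.8 kcal/mol; that leaves 2.8 kcal/mol, which is outside the margin.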